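How high is the barrier of this step, and on what does the quoted number depend? In the reactant `[CH2:2]=[C:9](C)[O:7][CH2:1]/[CH:6]=[CH:8]/O[Si](C)(C)C`, a silyloxy group sits on C8, at one end of the C6-C8 double bond, and a methyl group sits on C9, which carries the C2-C9 double bond and is joined to O7. O7 links C9 to C1.

As drawn, the step is `C[Si](C)(C)O/[CH:8]=[CH:6]/[CH2:1][O:7][C:9](C)=[CH2:2]>>C[Si](C)(C)O[C@H:8]([CH2:2][C:9](C)=[O:7])[CH:6]=[CH2:1]`. As drawn, from left to right, this step is a Claisen-type [3,3]-sigmatropic rearrangement of an allyl vinyl or allyl aryl ether, sulfide or amine. C2-C8 is the new bond and O7-C1 breaks. C9-O7 rises to a double bond, C1-C6 rises to a double bond, C2-C9 drops to a single bond, and C6-C8 drops to a single bond. In the transition state the reacting atoms form a ring of six atoms, in a chair shape.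

From the structures one would expect the methyl group on C9 to stabilise partial positive character there and to lower the barrier. The silyloxy group on C8 should stabilise the bond-forming end and lower the barrier again. The forecaster concluded that the barrier would lie below that of the bare parent system. The forecaster reasoned that turning an enol ether into a ketone would bring a large gain. Lost conjugation of the silyl enol ether should offset some of that gain, but the forecaster expected a clearly downhill step.

Unless something else is named, barriers are counted from the reactant at its lowest located minimum and given in electronic energy, in the gas phase, at ωB97M-V/def2-TZVP//B3LYP-D3(BJ)/def2-SVP. The calculation gives the step a 31.7 kcal/mol barrier in electronic energy above the reactant at its lowest located minimum at ωB97M-V/def2-TZVP//B3LYP-D3(BJ)/def2-SVP in the gas phase. The blind forecast of 25.0 kcal/mol for the barrier in electronic energy above the reactant at its lowest located minimum at ωB97M-V/def2-TZVP//B3LYP-D3(BJ)/def2-SVP in the gas phase was 6.7 kcal/mol too low.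

The kinds of energy come next, beginning with a 30.5 kcal/mol barrier in electronic energy with zero-point energy above the reactant at its lowest located minimum at ωB97M-V/def2-TZVP//B3LYP-D3(BJ)/def2-SVP in the gas phase. For enthalpy the figure is a 30.0 kcal/mol barrier in enthalpy above the reactant at its lowest located minimum at ωB97M-V/def2-TZVP//B3LYP-D3(BJ)/def2-SVP in the gas phase. With free energy the step shows a 32.8 kcal/mol barrier in free energy (harmonic, 1 atm) above the reactant at its lowest located minimum at ωB97M-V/def2-TZVP//B3LYP-D3(BJ)/def2-SVP in the gas phase. The treatment of low modes brings a 31.7 kcal/mol barrier in free energy (low modes after Grimme, 1 atm) above the reactant at its lowest located minimum at ωB97M-V/def2-TZVP//B3LYP-D3(BJ)/def2-SVP in the gas phase.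

The standard state of a free energy names the pressure or concentration at which each species is counted; for a dissolved species that is a fixed concentration. The harmonic treatment then gives a 32.8 kcal/mol barrier in free energy (harmonic, 1 M) above the reactant at its lowest located minimum at ωB97M-V/def2-TZVP//B3LYP-D3(BJ)/def2-SVP in the gas phase, and the low-mode treatment gives a 31.7 kcal/mol barrier in free energy (low modes after Grimme, 1 M) above the reactant at its lowest located minimum at ωB97M-V/def2-TZVP//B3LYP-D3(BJ)/def2-SVP in the gas phase.

The path itself begins at a minimum of its own, and from there the step has a 28.8 kcal/mol barrier in electronic energy above the minimum at the reactant end of the path at ωB97M-V/def2-TZVP//B3LYP-D3(BJ)/def2-SVP in the gas phase.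

The step ends with a -19.4 kcal/mol reaction energy in electronic energy between the reactant and the product, each at its lowest located minimum at ωB97M-V/def2-TZVP//B3LYP-D3(BJ)/def2-SVP in the gas phase. The blind forecast of -18.0 kcal/mol for the reaction energy in electronic energy between the reactant and the product, each at its lowest located minimum at ωB97M-V/def2-TZVP//B3LYP-D3(BJ)/def2-SVP in the gas phase was 1.4 kcal/mol too high, which counts as a hit. The calculation also reports a -17.3 kcal/mol reaction energy in electronic energy between the minima at the two ends of the path at ωB97M-V/def2-TZVP//B3LYP-D3(BJ)/def2-SVP in the gas phase. It lists a -15.1 kcal/mol reaction energy in electronic energy between the minima at the two ends of the path at B3LYP-D3(BJ)/def2-SVP in the gas phase.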